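`C1CC1[C:4]1=[CH:6][CH:1]=[CH:3][CH2:7][S:9]1>>C1CC1[C:4](=[S:9])/[CH:6]=[CH:1]\[CH:3]=[CH2:7]`

`COC(=O)[C:4]1=[CH:6][CH:1]=[CH:3][CH2:7][S:9]1>>COC(=O)[C:4](/[CH:6]=[CH:1]\[CH:3]=[CH2:7])=[S:9]`

As drawn, from left to right, either reaction is a six-electron ring opening of a 2H-thiopyran, in which the bond from sulfur to the saturated ring carbon breaks, to an open-chain thiocarbonyl compound with a cis middle double bond.

One thing is changed between the cyclopropyl member and the methoxycarbonyl member: the group on C4. In the cyclopropyl member, a three-membered carbon ring is bonded to C4 through one of its carbons. In the methoxycarbonyl member, C4 carries the carbonyl carbon of a methyl ester. Each reactant has a six-membered ring of five carbons and one sulfur. Going round that ring, C4 is bonded to C6, C6 to C1, C1 to C3, C3 to C7, C7 to S9, and S9 back to C4. C6-C4 and C3-C1 are the ring double bonds, and C7 is the methylene carbon. S9-C7 breaks, which opens the ring. No bond forms between atoms that were unconnected. S9-C4 rises to a double bond, C1-C6 rises to a double bond, and C7-C3 rises to a double bond. C6-C4 drops to a single bond, and C3-C1 drops to a single bond. The changed group stands on a reacting atom: C4 is bonded to S9, an end of the breaking bond, and its own bonds to S9 and C6 change. Each product is an open chain: C4 carries the group and a double bond to S9, and the chain runs from C6 through C1 and C3 to a methylene end at C7.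

The barriers are given in electronic energy, in the gas phase; no lower barrier is named where the two lie within 1.0 kcal/mol; either member's barrier starts from the reactant at its lowest located minimum; one set of geometries, from B3LYP-D3(BJ)/def2-SVP, serves both levels. At M06-2X/def2-TZVP the barrier is 30.8 kcal/mol for the cyclopropyl member and 34.7 kcal/mol for the methoxycarbonyl member: the two lie 3.9 kcal/mol apart, and the cyclopropyl member has the lower barrier. At ωB97M-V/def2-TZVP the calculation gives 31.7 kcal/mol for the cyclopropyl member and 35.8 kcal/mol for the methoxycarbonyl member; the gap is 4.1 kcal/mol, and the lower barrier is the cyclopropyl member's. The change from M06-2X/def2-TZVP to ωB97M-V/def2-TZVP moves the cyclopropyl member's barrier by +0.9 kcal/mol and the methoxycarbonyl member's by +1.1 kcal/mol; the gap, the methoxycarbonyl member's barrier less the cyclopropyl member's, goes from +3.9 kcal/mol to +4.1 kcal/mol: a move of 0.2 kcal/mol. Over 263 counted pairs, made of 242 reactions of this class, the same change of level moves a barrier by 1.2 kcal/mol in the median and a pair's gap by 0.2 kcal/mol, sizes without sign; eight of ten gaps move by 0.4 kcal/mol or less; of the 154 pairs whose gap is called at M06-2X/def2-TZVP, the order at ωB97M-V/def2-TZVP is the same in 148, the reverse in none and too close to call in 6; this pair is one of those counted. Turning to a further pair of the class, the gap at ωB97M-V/def2-TZVP is usually found within 0.4 kcal/mol of the gap at M06-2X/def2-TZVP; the barriers themselves move at least twice as far: 1.2 kcal/mol in the median against 0.2 kcal/mol; what is counted is what the change of level does to a pair's gap, not the error of either level. Worked on this pair: a move of 0.2 kcal/mol, within the allowance of 0.4 kcal/mol; the order of the two holds, with the cyclopropyl member the lower at M06-2X/def2-TZVP as at ωB97M-V/def2-TZVP.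

How often such an estimate holds was counted on some computed cases of the class; for further cases it may hold less often.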